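Which bonds have to be made and which broken, atom by atom, in `COC(=O)[C:6]#[N+:9][N-:1]C.C1CC1[C:3]#[CH:4]>>COC(=O)[c:6]1[n:9][n:1](C)[c:3](C2CC2)[cH:4]1`? As drawn, from left to right, this step is a 1,3-dipolar cycloaddition of a nitrile imine to an alkyne. C6-C4 and N1-C3 are the two bonds to be made, and both are new on the product side; no bond breaks. The triple bond C6-N9 of the nitrile imine and the triple bond C4-C3 of the alkyne each appear in the product as a ring bond. On the left stand two molecules. The first, `C[N-:1][N+:9]#[C:6]C(=O)OC`, is a chain of C6, N9 and N1: C6 carries a methyl ester group, N9 bears the formal positive charge, and N1 bears the formal negative charge and a methyl group. The second, `[CH:4]#[C:3]C1CC1`, is a terminal alkyne: C4 carries one hydrogen, and C3 carries a cyclopropyl ring. On the right stands one neutral molecule, `COC(=O)[c:6]1[cH:4][c:3](C2CC2)[n:1](C)[n:9]1`, a pyrazole whose ring of five atoms runs C6, N9, N1, C3, C4. The methyl group on N1 and the cyclopropyl ring on C3 stand on neighbouring ring atoms, and the ester group on C6 has C4, with its hydrogen, as one ring neighbour and N9 as the other. Reaction energies are differences between the separate, relaxed molecules of the two sides; the comparison is of electronic energies in the gas phase; both levels are run on one set of geometries, from B3LYP-D3(BJ)/def2-SVP. The reaction energy of this step is -106.7 kcal/mol at B3LYP/def2-SVP, -114.0 kcal/mol at B3LYP-D3(BJ)/def2-SVP: a shift of -7.3 kcal/mol. For this class (384 counted steps), the same change of level shifts the reaction energy by -7.7 kcal/mol in the median, by -9.7 kcal/mol to -5.3 kcal/mol in eight of ten; among those counted, this step lies inside that span. On a further step of the class, the reaction energy at B3LYP-D3(BJ)/def2-SVP is estimated as the one at B3LYP/def2-SVP less 7.7 kcal/mol, usually to within 2.4 kcal/mol, that span's farthest reach from its median; the margin tells how well the one level can stand in for the other in this class, not how accurate either is. This step by the rule: -106.7 kcal/mol less 7.7 kcal/mol comes to -114.4 kcal/mol, where B3LYP-D3(BJ)/def2-SVP gives -114.0 kcal/mol, 0.4 kcal/mol away, inside the margin.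

How often such an estimate holds was counted on some computed cases of the class; for further cases it may hold less often.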